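In `C[CH2:1][CH:9](N)/[CH:5]=[CH:7]\[CH3:4]>>N/[CH:9]=[CH:5]/[CH:7]=[CH2:4].C[CH3:1]` the bond to be made is C1-H4 and the bonds to be broken are C4-H4 and C9-C1. The steps of one class all share one pattern of changing bonds between the same elements; in this step a carbon-hydrogen bond forms, a carbon-carbon bond breaks, a carbon-hydrogen bond breaks, two carbon-carbon single bonds become double bonds and a carbon-carbon double bond becomes a single bond; the members are steps that start from one molecule, taken from two public data sets and computed anew. The class takes in which changing bonds share an atom and leaves out all else in a structure; in size the members go up to 9 non-hydrogen atoms.

The reactant `[CH3:4]/[CH:7]=[CH:5]\[CH:9](N)[CH2:1]C` is an open chain of six carbons with an amino group on C9 and one double bond, C5-C7. C9 bears that amino group, one hydrogen, C5 and C1. C1 is a methylene carbon that carries a methyl group. C4 is a methyl carbon on C7, and H4 is one of its three hydrogens. C5 and C7 each bear one hydrogen, and as drawn C9 and C4 stand on the same side of the C5-C7 double bond. At the saddle point the reacting atoms C1, H4, C4, C7, C5 and C9 form a ring of six atoms. The step gives two molecules. The diene `[CH2:4]=[CH:7]/[CH:5]=[CH:9]/N` has new double bonds at C4-C7 and C9-C5, with C5-C7 now a single bond between them; C4 is a methylene end, C9 bears the amino group and one hydrogen, and as drawn the amino group and C7 stand on opposite sides of the C9-C5 double bond. Ethane, `C[CH3:1]`, is the other product, and its carbon C1 now bears the former H4 in place of C9.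

The two barriers told here count from the minimum at the reactant end of the path; in this class one molecule passes through the saddle point; all at B3LYP-D3(BJ)/def2-SVP, geometries and harmonic frequencies too, as an ideal gas at 298.15 K and 1 atm. Three terms lead from the electronic barrier to the free energy of activation: zero-point energy, thermal enthalpy, and minus the temperature times the entropy, each as a change. For this step the calculation gives 60.6 kcal/mol in electronic energy and 57.0 kcal/mol in free energy: its correction is -3.6 kcal/mol. The class is counted over 30 steps: their median correction is -4.2 kcal/mol, and four in five of them fall between -5.5 kcal/mol and -2.7 kcal/mol; the step told here lies inside that range. With 4.2 kcal/mol taken off, the electronic barrier met the barrier in free energy within 1.5 kcal/mol in at least four of five counted steps; the same serves for a further step of the class. What the median correction gives here, 56.4 kcal/mol, misses the computed 57.0 kcal/mol by 0.6 kcal/mol: inside the margin.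

How often such an estimate holds was counted on some computed cases of the class; for further cases it may hold less often.

On the same geometries the more reliable ωB97M-V/def2-TZVP gives this step an electronic barrier of 70.8 kcal/mol.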